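Question: which molecules stand on the two sides of the step `C[C:5]1=[CH:3][C@@H:1]2[C:6](=O)[O:9][C@H:10]1[C:4](Br)=[CH:7]2>>C[c:5]1[cH:3][cH:1][cH:7][c:4](Br)[cH:10]1.O=[C:6]=[O:9]`, which bonds change between them, and where does this step stand in its class? C1 and C10, the two carbons that each lose a bond, carry one hydrogen apiece. C1 is bonded to the carbonyl carbon C6 and C10 to the ester oxygen O9, and C6 and O9 belong to the ester group that bridges these two carbons. Beside C10 stand C5, which bears the methyl group, and C4, which bears the bromine. The step drawn here, read from left to right, is a retro-Diels-Alder loss of carbon dioxide from the bicyclic adduct of a 2-pyrone and an alkyne. The reactant is built on a six-membered carbon ring with two drawn double bonds, spanned by the ester group. Two molecules stand on the product side. One is a benzene ring, with the methyl group on C5, the bromine on C4, and C10 between those two carbons. The other is carbon dioxide, made of C6, O9 and the carbonyl oxygen. Two bonds break, C1-C6 and C10-O9, and no bond forms between atoms that were apart. In the benzene ring, C1-C3, C1-C7, C5-C10 and C10-C4 gain double-bond character. C3-C5 and C7-C4, the drawn double bonds of the reactant, are ring bonds of the benzene ring. O9-C6 rises to a double bond. The energies are electronic, in the gas phase; both levels are run on one set of geometries, from B3LYP-D3(BJ)/def2-SVP; reaction energies are differences between the separate, relaxed molecules of the two sides. This step's reaction energy reads -46.1 kcal/mol at M06-2X/def2-TZVP and -43.8 kcal/mol at ωB97M-V/def2-TZVP, a shift of +2.3 kcal/mol. For this class (367 counted steps), the shift has its median at +2.7 kcal/mol; +2.4 kcal/mol to +3.2 kcal/mol holds eight of ten; among those counted, this step lies under that span. For a further step in this class, the reaction energy at ωB97M-V/def2-TZVP is estimated as the one at M06-2X/def2-TZVP plus 2.7 kcal/mol, usually to within 0.5 kcal/mol (how far the span above reaches from its median); what the margin covers is the shift's spread among the counted steps, not the error of either level. This step by the rule: -46.1 kcal/mol plus 2.7 kcal/mol comes to -43.4 kcal/mol; the calculation at ωB97M-V/def2-TZVP has -43.8 kcal/mol, a gap of 0.4 kcal/mol, inside the margin; a step beyond the span's end nearer the median can still lie inside the margin, which is the span's longer side.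

How often such an estimate holds was counted on some computed cases of the class; for further cases it may hold less often.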